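Let me start with what is drawn: `[CH:1]#[N+:8][NH-:9].C/[CH:4]=[CH:6]/C1OCCO1>>C[C@@H:4]1[NH:9][N:8]=[CH:1][C@H:6]1C1OCCO1`. On the left, C1 carries one hydrogen and a triple bond to N8, and N8 bears a formal positive charge. Next to it, N9 carries one hydrogen and a formal negative charge. In the partner, C4 and C6 share a double bond. C4 carries a methyl group. C6 carries a five-membered ring with two oxygens, attached through the carbon between those oxygens.

As drawn, from left to right, this step is a 1,3-dipolar cycloaddition of a nitrile imine to an alkene.

I count what has to change. Two bonds form: C1-C6 and N9-C4. C6-C4 drops to a single bond. C1-N8 is drawn triple on the left and double on the right. The new ring holds five atoms: C1, N8, N9, C4 and C6. The methyl group stays on C4, and the oxygen ring stays on C6.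

What is open? How high is the climb to the saddle point? Does that number stay put when I swap the level of theory on the same structures? Does it move when a continuum medium surrounds the molecules? And where does the step end?

I fix my terms now: the level is ωB97M-V/def2-TZVP//B3LYP-D3(BJ)/def2-SVP in the gas phase, the energies are given in electronic energy and a barrier is counted from the separated molecules, unless something else is named. The calculation gives this saddle point a barrier of 6.6 kcal/mol at ωB97M-V/def2-TZVP//B3LYP-D3(BJ)/def2-SVP in the gas phase, in electronic energy, above the separated molecules.

That is one number for one saddle point. I hold the geometries and swap the energy method. Side by side, one set of structures, the saddle point and the minima on both sides as optimised at B3LYP-D3(BJ)/def2-SVP, gives a barrier in electronic energy above the separated molecules in the gas phase of 3.6 kcal/mol at B3LYP-D3(BJ)/def2-SVP, 2.7 kcal/mol at B3LYP-D3(BJ)/6-31G(d), 5.7 kcal/mol at M06-2X/6-311+G(d,p), 5.0 kcal/mol at M06-2X/6-31G(d) and 6.6 kcal/mol at ωB97M-V/def2-TZVP.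

Now I measure each against the level that made the geometries. One shift stays inside the same functional: going from B3LYP-D3(BJ)/def2-SVP to B3LYP-D3(BJ)/6-31G(d)//B3LYP-D3(BJ)/def2-SVP, in electronic energy in the gas phase, moves the barrier, counted from the separated molecules, by 0.9 kcal/mol: the two values count as about the same. Two shifts cross to another functional. The first: going from B3LYP-D3(BJ)/def2-SVP to M06-2X/6-311+G(d,p)//B3LYP-D3(BJ)/def2-SVP, in electronic energy in the gas phase, raises the barrier, counted from the separated molecules, by 2.1 kcal/mol. The second: going from B3LYP-D3(BJ)/def2-SVP to M06-2X/6-31G(d)//B3LYP-D3(BJ)/def2-SVP, in electronic energy in the gas phase, raises the barrier, counted from the separated molecules, by 1.4 kcal/mol.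

Last question on the barrier: what do the continuum media do to it? I take the first medium under its two models. Going from the gas phase to a conductor-like polarizable continuum model of acetonitrile at B3LYP-D3(BJ)/def2-SVP, in electronic energy, raises the barrier, counted from the separated molecules, by 2.5 kcal/mol. With the second model, going from the gas phase to the SMD (solvation model based on density) continuum model of acetonitrile at B3LYP-D3(BJ)/def2-SVP, in electronic energy, raises the barrier, counted from the separated molecules, by 1.7 kcal/mol.

Then I turn to the other medium. Going from the gas phase to a conductor-like polarizable continuum model of toluene at B3LYP-D3(BJ)/def2-SVP, in electronic energy, raises the barrier, counted from the separated molecules, by 1.4 kcal/mol. Its second model closes the set: going from the gas phase to the SMD (solvation model based on density) continuum model of toluene at B3LYP-D3(BJ)/def2-SVP, in electronic energy, moves the barrier, counted from the separated molecules, by 0.7 kcal/mol: the two values count as about the same.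

Where the step leads is the last thing to read. I note a -56.0 kcal/mol reaction energy at B3LYP-D3(BJ)/def2-SVP in the gas phase, in electronic energy, between the minima at the two ends of the path. I finish on a -63.6 kcal/mol reaction energy at ωB97M-V/def2-TZVP//B3LYP-D3(BJ)/def2-SVP in the gas phase, in electronic energy, between the minima at the two ends of the path.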